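On the board we draw `C=[CH:10]/[N:12]=[N:3]/N>>C=[C-:10][NH:12][N:3]=[NH2+]` and, next to it, `C[c:1]1o[c:6](O)[c:7](O)[cH:11]1>>C[C:1]12O[C:6]1(O)[C:7](O)=[CH:11]2`. Take the hydrogen shift in the vinyl triazene and the ring closure of the dihydroxy methylfuran: how far apart do their two barriers stand in electronic energy and in free energy, and which of the two stands higher?

We start with the vinyl triazene and walk along its chain. At one end stands a methylene group, doubly bound to C10. C10 carries the hydrogen H10 and is joined by a single bond to N12. N12 is doubly bound to N3, and N3 holds a terminal amino group. The starting molecule is drawn with no formal charge at all.

Now we follow H10. The C10-H10 bond breaks, and the N12-H10 bond forms in the same step. N3-N12 drops to a single bond. On the right of the arrow we draw a double bond between N3 and the terminal nitrogen, and that nitrogen bears a formal plus charge. C10 bears a formal minus charge and stays doubly bound to the methylene carbon. Read as a chain, the heavy atoms keep their sequence on both sides of the arrow: methylene carbon, C10, N12, N3, terminal nitrogen. H10 alone changes its partner. The methylene end and the terminal nitrogen keep their own hydrogens throughout. At the end we have a hydrogen on N12 and two formal charges of opposite sign, and neither was there at the start.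

Let us turn to the second reaction. Its starting molecule is a furan, a five-membered ring of four carbons and an oxygen. A methyl group stands on C1, hydroxyl groups stand on C6 and C7, and C11 carries a hydrogen. The ring oxygen links C1 to C6, and C11 links C1 to C7.

The C6-C1 bond forms across the ring. C6-C7 drops to a single bond, C1-C11 drops to a single bond, and C7-C11 rises to a double bond. Here the connections of the heavy atoms do change: C1 and C6 are linked through the ring oxygen at the start, and at the end they are also bonded directly. The oxygen keeps both of its bonds. The product is a bicycle with no formal charge. A three-membered ring holding the oxygen shares a bond with a four-membered ring of carbons. The shared bond is C6-C1. Each of these two carbons now carries four bonds to heavy atoms, and the one carbon-carbon double bond of the product lies between C7 and C11. The methyl group, both hydroxyl groups and the hydrogen on C11 all stay on the atoms that held them.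

Now we look from one drawing to the other. Each product holds the same atoms as its start. In much else the two part: an open chain with three nitrogens in a row stands beside a ring with two hydroxyl groups, and a product with formal charges stands beside a neutral bicycle. Put the two side by side and one or more of the bonds that form or break in the first reaction end at a hydrogen atom, in the second reaction none does; both start from one molecule and end as one; the two are paired because their electronic barriers lie within 5.0 kcal/mol, their heavy atoms within three, they share no molecule and are not of one class.

All barriers here stand at ωB97M-V/def2-TZVP on geometries from B3LYP-D3(BJ)/def2-SVP in the gas phase; each barrier is counted from the minimum at the reactant end of the path. A frequency calculation at B3LYP-D3(BJ)/def2-SVP gives the zero-point and thermal terms; the temperature is 298.15 K.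

The barrier of the first reaction, kind by kind, in kcal/mol: 89.8 (electronic energy), 85.6 (with zero-point energy), 85.7 (enthalpy), 85.5 (free energy, harmonic, 1 atm), 85.5 (free energy, low modes after Grimme, 1 M).

The barrier of the second reaction, kind by kind, in kcal/mol: 90.4 (electronic energy), 87.8 (with zero-point energy), 87.6 (enthalpy), 88.2 (free energy, harmonic, 1 atm), 88.2 (free energy, low modes after Grimme, 1 M).

Moving the standard state from 1 atm to 1 M leaves both free-energy barriers as they are: in each reaction one species goes in and one saddle point comes out. The low modes' treatment after Grimme moves the first reaction's barrier by 0.0 and the second's by 0.0 kcal/mol in the last step, apart from the standard state.

The two barriers, within 1.0 kcal/mol of each other in electronic energy, lie 2.7 kcal/mol apart in free energy (low modes after Grimme, 1 M), the second reaction's the higher. Zero-point energy gives -1.6, the step to enthalpy +0.3, the step to free energy -0.8 and the last step 0.0 kcal/mol to the first reaction's barrier less the second's: in sum -2.1 kcal/mol, from -0.6 kcal/mol in electronic energy to -2.7 kcal/mol in free energy (low modes after Grimme, 1 M); a plus raises the first reaction's barrier against the second's. Of the four steps zero-point energy moves the gap most; among pairs of this kind (a hydrogen at the changing bonds in one reaction alone; both from one molecule to one) chosen as this one is, computed alike, in which one step leads at all, it is that step in 74 of every 100. Adding zero-point energy moves the first reaction's barrier by -4.2 and the second reaction's by -2.6 kcal/mol: the first reaction's step is the lower.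

In the drawing of the vinyl triazene, C10-H10 is the bond that ties the hydrogen to the carbon standing between the methylene end and N12.

Counted off the drawings, the first reaction has five bonds to hydrogen at its start and the second six. The first reaction has five modes above 2,500 cm-1 in the reactant and four at the saddle point; the second has six and six; in both the first count equals the number of bonds to hydrogen atoms; the first reaction has one such mode fewer at its saddle point and one bond to hydrogen that breaks, C10-H10; the second reaction has none fewer and none that breaks.

Of the two zero-point steps the modes above 2,500 cm-1 give -4.7 in the first reaction and -0.1 kcal/mol in the second, the lower in the first reaction; all other modes together give +0.5 in the first and -2.5 kcal/mol in the second.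

In this pair, as in 79 of 100 of its kind, the lower zero-point step is that of the reaction with a hydrogen among the atoms whose bonds form or break; here every pair of the kind is counted, whichever step leads, and only the two zero-point steps are compared.

The modes above 2,500 cm-1 are the stretches of the bonds to hydrogen; in the first reaction the hydrogen whose bond breaks has no such stretch at the saddle point, and that stretch's zero-point energy comes off the barrier; of the gap of 4.6 kcal/mol that the modes above 2,500 cm-1 put between the two zero-point steps, all other modes together close 3.0 kcal/mol again.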